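Notes to self on the hydrazine plus diimine step. On seeing the structures, the forecaster thought of a four-centre exchange. The reactants are `[H]/N=[CH:8]\[CH:1]=N\[H]` and `N[NH2:3]`, and the products are `N=[CH2:8]` and `[H]/N=[CH:1]/[NH:3]N`. Reading the labels: four bonds change. N3-C1 forms and H3-C8 forms. N3-H3 breaks and C8-C1 breaks. The four reacting atoms, N3, H3, C8 and C1, make a ring of four atoms at the transition state. Each carbon has a double bond to nitrogen on the reactant side and on the product side, as drawn.

How the forecast went. The forecaster reasoned that a ring of four atoms would leave the hydrogen poorly aligned for its transfer, and it reasoned that such an exchange should cost a lot of energy. The forecaster argued that the lone pair on N3 could attack C1. It thought that the imine nitrogen next to C8 could take up negative character as the carbon-carbon bond lengthens. The forecaster concluded that these two effects should bring the barrier below that of a purely hydrocarbon exchange of the same kind.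

On geometry, the forecaster expected the new carbon-nitrogen contact to be advanced but long compared with a finished bond. It expected the bond from nitrogen to hydrogen to be clearly stretched at the same point. The forecaster assumed that bond making and bond breaking would go hand in hand, and it assumed that the two sides would be close in energy. The forecaster inferred that the transition state should be central.

Now what the numbers are and whose they are.

The RGD1 data set reports no path followed from this saddle point at a DFT level; it assigned the saddle point to this reaction with a trained classifier. The saddle point and the energies are the set's: electronic energies at B3LYP-D3/TZVP in the gas phase, each side as the set optimised it, each molecule on its own. Ours, at B3LYP-D3(BJ)/def2-SVP on the set's geometries, are the bond orders (Wiberg, IAO basis) and the IAO charges.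

Geometry of the four-atom ring comes next in these notes. The calculation gives 1.79 Å for H3-C8 and 1.50 Å for N3-C1 and 1.10 Å for N3-H3 and 2.36 Å for C8-C1 at the transition state. The same four bonds can be read in bond orders. On the two forming bonds: the bond order of H3-C8 at the transition state, 0.19, is smaller than that of N3-C1, 0.89. On the two breaking bonds: the bond order of N3-H3 at the transition state, 0.66, is larger than that of C8-C1, 0.25.

How far has each bond come, as a share of its own change? For the heavy-atom pair: N3-C1 has made 76% of its change in bond order at the transition state, and C8-C1 has made 76% of its change in bond order. For the two bonds to the hydrogen: N3-H3 has made 29% of its change in bond order, and H3-C8 has made 20% of its change in bond order. Setting the carbon-nitrogen bond against the hydrogen's old bond: at the transition state, N3-H3 is less advanced than N3-C1. Setting the carbon-carbon bond against the hydrogen's new bond: at the transition state, H3-C8 is less advanced than C8-C1. For the ring as a whole, on average the four forming and breaking bonds stand at 50% of their change in bond order at the transition state. The calculation also gives a synchronicity of 0.66 at the transition state.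

Where does the charge sit in the ring? The calculation puts -0.31 e on C8 at the transition state and 0.28 e on H3. The other two ring atoms carry -0.15 e on N3 and 0.08 e on C1.

Energies now. The calculation gives a barrier above the separate reactants that comes to 65.1 kcal/mol. For the balance between the two sides it gives a reaction energy that comes to -6.2 kcal/mol. At this level, the calculation puts the step further downhill than the forecaster's guess that the sides would be close in energy. For the way back it gives a 71.2 kcal/mol reverse barrier above the separate products.

Item by item against the forecast, for my own calibration on this one case. On the new carbon-nitrogen bond: the blind forecast of 1.72 Å for N3-C1 at the transition state came out 0.22 Å too long. On the bond from nitrogen to hydrogen: the forecast of 1.35 Å for N3-H3 came out 0.25 Å too long. On the position of the saddle point: the blind forecast that the transition state would be central holds: the saddle point is central. On the height: the blind forecast of 45.0 kcal/mol for the barrier came out 20.1 kcal/mol too low.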